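How does this step go, `C(CC(N(C[CH:1]=[CH2:5])c1[c:7]c(ncn1)Nc1ccc(N2CCN(CC2)C)cc1)=O)C(=O)OCC>>N(c1[c:7]2c(ncn1)N(C[CH:1][CH2:5]2)C(CCC(=O)OCC)=O)c1ccc(cc1)N1CCN(CC1)C`, and how high is its barrier?

One bond has to be made: C5-C7. None is drawn as breaking. C5-C1, the double bond of the allyl group in the reactant, becomes a single bond.

Now the neighbours of these atoms. C7 belongs to the ring with two nitrogen atoms, and it carries the unpaired electron in the reactant. One ring neighbour of C7 bears the amide nitrogen. The other bears the nitrogen that links to the phenyl ring with its methylpiperazine group. The amide nitrogen holds the allyl group through a methylene carbon, and C1 is bonded to that methylene. C5 is the terminal carbon of the allyl group. The same nitrogen also carries an acyl chain that finishes in an ethyl ester. In the product, C5 is a methylene bonded to C7, and C1 carries the unpaired electron.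

The change drawn is an attack of an aryl radical on an allyl group that closes a six-membered ring.

So what does the transition state look like? How far apart are C5 and C7 there, and what has become of the double bond? The optimised structures have C5-C7 at 2.31 Å in the transition state, and the product has a C5-C7 separation of 1.51 Å at the product end. For the allyl double bond, the calculation gives a C5-C1 separation of 1.32 Å at the path's start, then C5-C1 measuring 1.35 Å at the saddle and C5-C1 measuring 1.49 Å at the product end of the path.

What is the barrier, then, and where does the step finish?

The coordinates and energies were produced by OrbMol v2 (a neural network potential). Throughout, numbers mean gas-phase electronic energy, counted from the reactant-side minimum. For this step the calculation gives a barrier that comes to 5.0 kcal/mol. For the step as a whole there is a reaction energy that comes to -38.0 kcal/mol from one end of the path to the other. The path was followed from one starting conformer. The potential imitates ωB97M-V with def2-TZVPD.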